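How high is the barrier of this step at cobalt? The drawing takes a cobalt hydride holding an alkene to a cobalt alkyl: `[CoH:6]<-1(<-[CH2:2]=[CH:5]1[C@@]1(C)O[C@]2(C)[C@@H](CC1)C(=CC[C@H]2C)C)(<-[C-:1]#[O+])(<-[P:4](C)(c1ccccc1)C)<-[C-]#[O+]>>[Co:6](<-[C-:1]#[O+])(<-[C-]#[O+])(<-[P:4](C)(c1ccccc1)C)[C@@H:5]([CH3:2])[C@@]1(CC[C@@H]2[C@@](C)(O1)[C@H](C)CC=C2C)C`. The step is a hydride shift from cobalt to the end carbon of a bound alkene. An arrow marks a ligand atom that lends electrons to the metal, and arrows from neighbouring carbons stand together for one side-on hold. The ligands on Co6 at the start include dimethylphenylphosphine and two carbon monoxide ligands. The alkene carbons are C2, at the chain end, and C5, which carries a fused pair of six-membered rings, one holding a ring oxygen and the other a ring alkene. At the start P4 stands beside H6 on Co6, and at the end it still stands beside H6. The origin of the structures and energies is the neural network potential OrbMol v2; OrbMol v2 aims to copy ωB97M-V/def2-TZVPD, and a small network trained at this level on like steps corrected energies and geometries alike. All three points were calculated as singlets.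

The forecaster had the structures, the type of step, the method and a remark on the start, but no number. The forecaster began from a saturated metal and reasoned that insertion left an unsaturated alkyl, so it expected the step to be thermoneutral or uphill, with an agostic contact giving only partial relief. It judged that hydrogen moved easily, because its spherical orbital bonds in several directions at once, and that this normally kept such barriers modest. It then reasoned that the alkene first had to turn into the plane of the bond from cobalt to hydrogen, giving up some back-donation from the metal while the carbon monoxide ligands competed for the same density. It counted a further cost in the branched direction, which put cobalt on C5, next to a fully substituted ring carbon bearing oxygen and methyl, and it judged that the bulky bicyclic group was pressed toward the ligands as C5 closed on the metal. The forecaster also weighed the phosphine beside H6, which it expected to crowd the four-centre arrangement, while its donation left the hydride slightly richer and more mobile and offset a little of the cost. It therefore expected a barrier above that of an unhindered alkene, with a saddle point fairly product-like in energy. It reasoned that the hydrogen stood early to middling along its path, with the metal keeping contact, the bond to cobalt stretched only modestly and the new bond to carbon still well short of finished.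

Gas-phase electronic energy is meant, measured from the first minimum. The calculation gives this step a 13.4 kcal/mol barrier. One initial conformer underlies the barrier. For the barrier the forecast was 13.5 kcal/mol, 0.1 kcal/mol too high. End minus start comes to 0.9 kcal/mol, and the two count as level. Zero-point energy is missing from the electronic energies, while a hydrogen moves in this step.

C2-H6 forms, and Co6-H6 and Co6-C2 pass into an agostic contact. At the start the alkene lies across the line from Co6 to H6, and at the transition state it is still partly turned. Turning to the moving hydrogen, C2-H6 is 1.65 Å at the transition state and 1.16 Å at the end. The guess for C2-H6 at the transition state, 1.70 Å, was 0.05 Å too long. Co6-H6 goes from 1.47 Å at the start to 1.48 Å in the transition state and to 1.75 Å at the end. For Co6-H6 at the saddle the forecast was 1.53 Å, 0.05 Å too long. Co6-C2 is 2.05 Å at the start, 2.07 Å in the transition state and 2.20 Å at the end. At the end H6 and C2 are held by Co6 in an agostic contact that is not drawn. The carbon frame moves too: C5-C2 passes from 1.40 Å at the start to 1.41 Å at the transition state and to 1.50 Å at the end, and at the saddle point Co6-C5 is 2.05 Å, at the end 1.96 Å. On the carbon monoxide side, Co6-C1 passes from 1.80 Å through 1.77 Å at the saddle point to 1.76 Å. The angle C5-Co6-H6 is 86° at the transition state, and the angle Co6-H6-C2 is 83° at the transition state. Forms with the ligands rearranged were not computed, and no other reactive group of the molecule was tested. The other steps of the cycle were not calculated. Which carbon ends on cobalt was set by the drawing and not found by the calculation.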